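What sits on and next to the reacting atoms? In `[CH2:9]=[C:8](C)[CH:1]=[O:5]` the methylene end C9 is double-bonded to C8, which carries a methyl group and the aldehyde carbon C1; C1 bears one hydrogen and is double-bonded to O5. In `[CH:7]1=[CH:4]C1` C4 and C7 are the two alkene carbons of a three-membered ring, each with one hydrogen, and a methylene group closes that ring between them.

Which reaction joins these two molecules? The step as drawn is `C[C:8](=[CH2:9])[CH:1]=[O:5].C1[CH:4]=[CH:7]1>>C[C:8]1=[CH:1][O:5][C@@H:7]2C[C@@H:4]2[CH2:9]1`.

As drawn, from left to right, this step is a hetero-Diels-Alder reaction of a heterodiene with an alkene.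

Which bonds change? C9-C4 and O5-C7 form as new single bonds. C8-C1 rises to a double bond, while C9-C8, C1-O5 and C4-C7 each drop to a single bond.

What is new in the product? New in `C[C:8]1=[CH:1][O:5][C@@H:7]2C[C@@H:4]2[CH2:9]1` is a six-membered ring holding O5, fused to the three-membered ring along C4-C7; C7 now bears oxygen and C4 now bears carbon.

Both barriers count from the separated molecules, at B3LYP-D3(BJ)/def2-SVP in the gas phase, with geometries and harmonic frequencies of that level; in this class two molecules meet at the saddle point. Zero-point energy is what a molecule's vibrations keep at absolute zero; a barrier takes in its change from starting point to saddle point.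

This step's barrier is 8.4 kcal/mol in electronic energy and 9.9 kcal/mol with zero-point energy: a correction of +1.5 kcal/mol.

Among 153 steps of this class the correction runs from +1.4 kcal/mol to +2.0 kcal/mol in four cases of five, with +1.7 kcal/mol as its median; the step told here lies inside that range.

An estimate for a further step of the class: its electronic barrier and 1.7 kcal/mol on top, give or take 0.3 kcal/mol; at least four counted steps in five bear that out.

Here: 8.4 kcal/mol plus 1.7 kcal/mol makes 10.1 kcal/mol, against 9.9 kcal/mol computed: 0.2 kcal/mol apart, inside the margin.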